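What the forecaster had in front of it was limited: the two structures, the bonds that change, the level, the medium and the question asked, and no number from the calculation. The step drawn here, read from left to right, is a [2+2] cycloaddition of two ketenes to a cyclobutane-1,3-dione. Partner A is `O=[C:3]=[CH:1]Cl`, which bears C1 and C3, and partner B is `CC(C)[CH:6]=[C:4]=O`, which bears C4 and C6. The drawn product is a four-membered carbon ring with two carbonyl groups. C1 carries the chlorine and C6 the isopropyl group, while C3 and C4 are the carbons that keep their oxygens. The new bonds are C1-C4 and C3-C6, and the drawn double bonds C1-C3 and C6-C4 each drop to a single bond.

The forecaster reasoned that the chlorine would make C3 the more electrophilic carbon of the pair. The forecaster thought that the isopropyl group would make C6 the better nucleophile. C3-C6 was therefore expected to form first and to be fairly short at the transition state, and C1-C4 should close subsequently and stay long. The forecaster argued that the chlorine on one partner and the alkyl group on the other should both ease the climb. The forecaster concluded that the transition state would be central, with one bond advanced and the other early.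

The calculation locates a saddle point between the two sides, with a single imaginary frequency of 335i cm-1. Turning to the new bonds, the optimised structure has C3-C6 measuring 2.76 Å at the transition state. The forecast of 1.95 Å for C3-C6 came out 0.81 Å too short. The bond joining the chlorine-bearing carbon to C4 comes in with C1-C4 measuring 1.78 Å. The forecast of 2.65 Å for C1-C4 came out 0.87 Å too long. The finished ring has C1-C4 measuring 1.55 Å at the product end of the path and C3-C6 measuring 1.54 Å.

Lengths are one measure of a bond, and bond orders are another. The charges are IAO charges and the bond orders are of Wiberg's kind, in the IAO basis. For the forming bonds the calculation assigns a bond order of 0.58 for C1-C4 at the transition state and a bond order of 0.12 for C3-C6. The two carbon-carbon bonds present from the start stand at a bond order of 1.26 for C1-C3 and a bond order of 1.50 for C6-C4. C1-C4 makes up 77% of the stretching of the two forming bonds in the imaginary mode, and C3-C6 makes up 23% of the stretching of the two forming bonds in the imaginary mode. Expressed as progress along the way, C1-C4 has covered 63% of the way to its product bond order at the transition state, and C3-C6 has covered 12% of the way to its product bond order. The two forming bonds have made 38% of their change in bond order on average, with a synchronicity of 0.33 at the transition state. The blind forecast that the transition state would be central does not hold: this is an early transition state. Between the two molecules, partner A has given up 0.31 e of charge at the transition state, and partner B has taken up 0.31 e of charge at the transition state.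

Energy is the remaining question, and it needs a convention. Unless something else is named, an energy here is an electronic energy at B3LYP-D3(BJ)/def2-SVP in the gas phase, and a barrier is counted from the separated molecules. For the step as a whole the calculation arrives at a reaction energy in electronic energy between the separate, relaxed molecules of the two sides at B3LYP-D3(BJ)/def2-SVP in the gas phase that comes to -33.2 kcal/mol. How high is the saddle point on the way there? With the structures kept, one alternative method yields a barrier of 15.4 kcal/mol in electronic energy above the separated molecules at PBE0-D3(BJ)/def2-SVP//B3LYP-D3(BJ)/def2-SVP in the gas phase. A second yields a barrier of 21.8 kcal/mol in electronic energy above the separated molecules at B3LYP/6-31G(d)//B3LYP-D3(BJ)/def2-SVP in the gas phase. A third yields a barrier of 22.9 kcal/mol in electronic energy above the separated molecules at M06-2X/def2-TZVP//B3LYP-D3(BJ)/def2-SVP in the gas phase. The reference method comes last, taken apart by deforming each partner into its shape at the saddle point and then letting the two interact. The 9.4 kcal/mol of electronic energy to distort partner A, the 24.5 kcal/mol of electronic energy to distort partner B and the electronic interaction energy of -16.6 kcal/mol between them add up to the barrier of 17.3 kcal/mol in electronic energy above the separated molecules at B3LYP-D3(BJ)/def2-SVP in the gas phase. The blind forecast of 20.0 kcal/mol for the barrier in electronic energy above the separated molecules at B3LYP-D3(BJ)/def2-SVP in the gas phase came out 2.7 kcal/mol too high.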